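`C[C:3](=[O:2])[C@@H:9](c1ccncc1)[SiH:4](C)C`

C9 of the ketone `C[C:3](=[O:2])[C@@H:9](c1ccncc1)[SiH:4](C)C` bears a hydrogen, a pyridyl ring and a dimethylsilyl group; its fourth bond goes to C3, the carbonyl carbon, which also carries a methyl group and the oxygen O2. The silicon Si4 on C9 and the oxygen O2 on C3 stand on neighbouring carbons. In the step at issue, silicon leaves carbon for oxygen: `C[C:3](=[O:2])[C@@H:9](c1ccncc1)[SiH:4](C)C>>C/[C:3]([O:2][SiH:4](C)C)=[CH:9]\c1ccncc1`. Si4-O2 forms and Si4-C9 breaks. C9-C3 rises to a double bond, and C3-O2 drops to a single bond. C9 keeps its hydrogen and its pyridyl ring, and C3 keeps its methyl group. The same changes belong to both rival paths. The paths part at the new double bond. The E-alkene path ends in `C/[C:3](=[CH:9]\c1ccncc1)[O:2][SiH:4](C)C`, with the pyridyl ring on the same side of C9-C3 as the methyl group and across from O2. The Z-alkene path ends in `C/[C:3](=[CH:9]/c1ccncc1)[O:2][SiH:4](C)C`, with the pyridyl ring on the same side as O2.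

From these structures one would expect both paths to run through the same kind of cyclic transition state, with silicon bridging O2 and C9. The forecaster reasoned that the weakening of the silicon-carbon bond and the shifts of charge would be shared by both paths and would not discriminate between them. The difference should lie in how the pyridyl ring turns as C9 flattens. The forecaster pictured silicon hovering over C9, C3 and O2 in the transition state. A ring turning toward O2 would have to lie close to that silicon and its methyl groups. A ring turning toward the methyl group on C3 would meet that one small group alone. The forecaster judged that the first arrangement would cost more than the second. The forecaster expected that the E-alkene path would have the lower barrier, and it guessed a size for the gap between the two paths.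

Unless something else is named, an energy here is an electronic energy at ωB97M-V/def2-TZVP on geometries from B3LYP-D3(BJ)/def2-SVP in the gas phase, and a barrier is counted from the reactant at its lowest located minimum. The blind forecast that the E-alkene path would have the lower barrier holds: the barrier in electronic energy above the reactant at its lowest located minimum at ωB97M-V/def2-TZVP//B3LYP-D3(BJ)/def2-SVP in the gas phase on the E-alkene path, 27.1 kcal/mol, is lower than that on the Z-alkene path, 31.0 kcal/mol. Concerning the size of the separation, the blind forecast of 2.0 kcal/mol for the gap by which the E-alkene path would lie below the other, both barriers taken in electronic energy above the reactant at its lowest located minimum at ωB97M-V/def2-TZVP//B3LYP-D3(BJ)/def2-SVP in the gas phase, came out 1.9 kcal/mol too small, which counts as a hit. Set side by side in the calculation, the barrier in electronic energy above the reactant at its lowest located minimum at ωB97M-V/def2-TZVP//B3LYP-D3(BJ)/def2-SVP in the gas phase of the Z-alkene path lies 3.9 kcal/mol above that of the E-alkene path, and the E-alkene path is favoured over the Z-alkene path, of the paths computed.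

What do the two saddle points look like? For the two changing bonds at silicon, the optimised structures have Si4-O2 at 1.99 Å and Si4-C9 at 2.29 Å at the E-alkene transition state, next to Si4-O2 at 2.00 Å and Si4-C9 at 2.34 Å at the Z-alkene transition state. The bond orders are of Wiberg's kind, in the IAO basis, at B3LYP-D3(BJ)/def2-SVP. On that scale, Si4-C9 and Si4-O2 are about equally far along at the E-alkene transition state, and the transition state is central in both paths. Across the pair, the two paths are about the same in the Si4-O2 distance, the share of its change in bond order that Si4-O2 has made and the share of its change in bond order that Si4-C9 has made, all at the transition state. For the breaking bond, Si4-C9 at the Z-alkene transition state, 2.34 Å, is longer than that bond at the E-alkene transition state, 2.29 Å. Turning to the two alkenes themselves, the reaction energy in electronic energy between the separate, relaxed molecules of the two sides at ωB97M-V/def2-TZVP//B3LYP-D3(BJ)/def2-SVP in the gas phase on the E-alkene path, -9.8 kcal/mol, is higher than that on the Z-alkene path, -11.1 kcal/mol. The closing comparison returns to the barriers: the barrier in electronic energy above the reactant at its lowest located minimum at B3LYP-D3(BJ)/def2-SVP in the gas phase on the E-alkene path, 30.1 kcal/mol, is lower than that on the Z-alkene path, 33.8 kcal/mol.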